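Notes to self on the cycloaddition `CC[C:6]#[N+:4][N-:2]C.C1[CH:5]=[CH:1]1>>CC[C:6]1=[N:4][N:2](C)[C@H:1]2C[C@@H:5]12`. The bonds change inside a ring of five atoms: N2, N4 and C6 from `CC[C:6]#[N+:4][N-:2]C`, C1 and C5 from `[CH:1]1=[CH:5]C1`. In the first partner, C6 carries the ethyl group and is drawn with a triple bond to N4, which bears the formal positive charge. N2 carries the methyl group and the formal negative charge. In the other partner, C5 and C1 are the two alkene carbons of a three-membered ring, bridged by one methylene.

Reading the product `CC[C:6]1=[N:4][N:2](C)[C@H:1]2C[C@@H:5]12` against that: C6-C5 forms and N2-C1 forms, so a new five-membered ring is fused onto the three-membered one. C6-N4 drops to a double bond, and C5-C1 drops to a single bond. The methylene bridge stays where it is, and so do the ethyl and methyl groups.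

Open questions for the walk along the path. Where does the transition state lie on it? How high is the barrier? How far have the two new bonds come at the saddle point? Does anything interrupt the path between the two ends?

Conventions, said once. For the bonding, by bond order is meant the Wiberg bond order in the IAO basis. For the energies, what follows is electronic energy at B3LYP-D3(BJ)/def2-SVP in the gas phase wherever nothing else is named, with each barrier counted from the complex of the two partners.

Start at the reactant end and look at the two gaps that have to close, carbon to carbon and nitrogen to carbon. 1% into the stretch of the path in which the bonds change, the electronic energy at B3LYP-D3(BJ)/def2-SVP in the gas phase stands at 1.7 kcal/mol above the complex of the two partners; C6-C5 is 2.69 Å long (bond order 0.08), N2-C1 is 2.71 Å long (0.07).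

Next thing to find is the top of the profile. In the calculation, the transition state lies at 20% of the stretch of the path in which the bonds change. Worth writing down the same two gaps at that place. 20% into the stretch of the path in which the bonds change, the electronic energy at B3LYP-D3(BJ)/def2-SVP in the gas phase stands at 2.9 kcal/mol above the complex of the two partners; C6-C5 is 2.45 Å long (bond order 0.18), N2-C1 is 2.51 Å long (0.16). As a verdict on its position, judged by how far the bond changes have come, the transition state is early. On the pair of new bonds, at the transition state, C6-C5 and N2-C1 are about equally far along.

The climb itself comes out as a 2.9 kcal/mol barrier in electronic energy above the complex of the two partners at B3LYP-D3(BJ)/def2-SVP in the gas phase. A single-point check on the same geometries yields a 4.5 kcal/mol barrier in electronic energy above the complex of the two partners at ωB97M-V/def2-TZVP//B3LYP-D3(BJ)/def2-SVP in the gas phase.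

Past the saddle point, the thing to watch is each new bond's halfway mark. For the carbon-carbon bond, C6-C5 reaches half of its change at 45% of the stretch of the path in which the bonds change. For the nitrogen-carbon bond, N2-C1 reaches half of its change at 51% of that stretch. On whether there is any stop along the way, the path runs in one stage.

Last, go to the product end and check the two bonds of the new ring and the energy there. 97% into the stretch of the path in which the bonds change, the electronic energy at B3LYP-D3(BJ)/def2-SVP in the gas phase stands at 69.8 kcal/mol below the complex of the two partners; C6-C5 is 1.60 Å long (bond order 0.97), N2-C1 is 1.62 Å long (0.92).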